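Look at `C=[C:9]([CH:4]=O)[CH:3]=[C:5](C)C>>C=[C:9]=[CH:3][C:5](C)(C)[CH:4]=O`: C5-C4 is the bond you have to make, C9-C4 the bond you have to break. The bonds that change in this step: a carbon-carbon bond forms, a carbon-carbon bond breaks, a carbon-carbon single bond becomes a double bond and a carbon-carbon double bond becomes a single bond; the members of its class, steps that start from one molecule, drawn from two public data sets and recomputed here, share this pattern. In the steps of one class the same bonds change and the same ones share an atom; the members have at most 10 non-hydrogen atoms. What do you start from? An open-chain aldehyde with two carbon-carbon double bonds. Read it from C9, the branching atom: C9 carries a terminal methylene group through a double bond, and the formyl carbon C4 and the chain atom C3 each through a single bond. C4 bears its hydrogen and its doubly bonded oxygen. C3 bears one hydrogen and is double-bonded to C5. And C5? It bears two methyl groups. Which group changes its carbon? The formyl group, C4 with its hydrogen and oxygen. Along the chain, C9-C3 rises to a double bond and C5-C3 drops to a single bond. At the saddle point the reacting atoms C3, C4, C5 and C9 form a ring of four atoms. What is new in the product? An allene unit, in which the methylene carbon, C9 and C3 stand in a row joined by two double bonds, and a quaternary carbon C5 that bears C3, the formyl group and the two methyl groups. Measured from the minimum at the reactant end of the path, the two barriers share one level, B3LYP-D3(BJ)/def2-SVP in the gas phase, which also gave geometries and harmonic frequencies; in this class one molecule passes through the saddle point. At absolute zero the vibrations still hold energy, the zero-point energy; its change up to the saddle point corrects the electronic barrier. The electronic barrier of this step, 75.8 kcal/mol, becomes 73.4 kcal/mol with zero-point energy: the correction amounts to -2.4 kcal/mol. The class is counted over 812 steps: their median correction is -2.6 kcal/mol, and four in five of them fall between -3.5 kcal/mol and -1.4 kcal/mol; the step told here lies inside that range. Taking 2.6 kcal/mol off the electronic barrier of each of these steps gave the one with zero-point energy to within 1.2 kcal/mol in at least four cases in five: the margin to keep. The rule's answer for this step is 73.2 kcal/mol, the calculated barrier 73.4 kcal/mol; they part by 0.2 kcal/mol: inside the margin.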